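For the step `FC(F)(F)[C:3]#[N+:7][O-:5].CN(C)C(=O)[C:1]#[N:6]>>CN(C)C(=O)[c:1]1[o:5][n:7][c:3](C(F)(F)F)[n:6]1`, which bonds change between which atoms, and what barrier does the calculation give? A trifluoromethyl group sits on C3 of `FC(F)(F)[C:3]#[N+:7][O-:5]`, with N7 next to C3 and O5 at the end of the chain, on N7. A dimethylamide group sits on C1 of `CN(C)C(=O)[C:1]#[N:6]`, joined through its carbonyl carbon, and N6 is the terminal atom of the cyano group of that molecule. As drawn, from left to right, this step is a 1,3-dipolar cycloaddition of a nitrile oxide to a nitrile. In the nitrile oxide, C3, N7 and O5 form an open chain, with a triple bond from C3 to N7, a formal positive charge on N7 and a formal negative charge on O5. The nitrile carries no formal charge, and C1 is triply bonded to N6. Two bonds form, and each joins one molecule to the other. C3-N6 forms between the carbon end of the nitrile oxide and the nitrogen end of the nitrile. O5-C1 forms between the oxygen end of the nitrile oxide and the carbon of the nitrile. No bond breaks as drawn. With the new ring written in alternating bonds, C3-N7 drops to a double bond and N6-C1 drops to a double bond. At the saddle point the reacting atoms form a ring of five atoms. The product carries no formal charge and holds a new five-membered ring of C1, O5, N7, C3 and N6: C3 now bears the trifluoromethyl group, N7 and N6, C1 bears the carbonyl carbon, N6 and O5, and O5 links N7 to C1. Counted from the separated molecules: electronic energies, gas phase, geometries from B3LYP-D3(BJ)/def2-SVP throughout. This step's barrier is 8.6 kcal/mol at B3LYP-D3(BJ)/def2-SVP and 11.2 kcal/mol at B3LYP-D3(BJ)/def2-TZVP: it moves by +2.6 kcal/mol. For that change the class's median is +2.8 kcal/mol over 32 steps computed alike; eight of ten lie between +1.9 kcal/mol and +3.6 kcal/mol; this step lies inside that span. A next step of this class computed alike: its barrier at B3LYP-D3(BJ)/def2-SVP plus the class's median, give or take 0.9 kcal/mol, is what to expect at B3LYP-D3(BJ)/def2-TZVP: it held in eight of ten or more of these steps. For this step the sum is 11.4 kcal/mol and the barrier at B3LYP-D3(BJ)/def2-TZVP 11.2 kcal/mol: 0.2 kcal/mol apart, within the allowance; without the median added the miss is 2.6 kcal/mol; this step is one of the 32 steps counted.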